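`[H]/[N:6]=[CH:4]/N(C)O.N/[N:1]=[CH:5]/[NH2:2]`

Six atoms make up the ring in which the bonds change at the saddle point: N6, C4, N1, C5, N2 and H2. Two small molecules go in. One is `[H]/[N:6]=[CH:4]/N(C)O`, where N6 is double-bonded to C4 and C4 carries a nitrogen bearing a methyl and a hydroxyl group. The other is `[NH2:2]/[CH:5]=[N:1]/N`, where N1 is double-bonded to C5, N1 carries an amino group and C5 carries the amino nitrogen N2. One molecule comes out, `[H]/[N:2]=[CH:5]/[N:1](N)[CH:4]([NH2:6])N(C)O`. Reading across the arrow, C4-N1 is a new bond, and H2 passes from N2 to N6, so N2-H2 breaks and N6-H2 forms. C4-N6 drops to a single bond, C5-N1 drops to a single bond and N2-C5 rises to a double bond. That makes two bonds formed, one broken and three changed in order, all in the same step.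

The saddle point and the minima on both sides were optimised at B3LYP-D3(BJ)/def2-SVP, and each other level here is a single point on those geometries. A barrier in a paper comes with a level attached, and I like to see what that label is worth for one saddle point. How high does this step stand? How far does the number differ from one level to the next?

What follows is electronic energy at B3LYP-D3(BJ)/def2-SVP in the gas phase wherever nothing else is named, with each barrier counted from the separated molecules. Take the shifts before the barriers. Set against B3LYP-D3(BJ)/def2-SVP, M06-2X/def2-TZVP//B3LYP-D3(BJ)/def2-SVP raises the barrier, counted from the separated molecules, by 2.5 kcal/mol, both in electronic energy in the gas phase. Then the second single point: set against B3LYP-D3(BJ)/def2-SVP, ωB97M-V/def2-TZVP//B3LYP-D3(BJ)/def2-SVP raises the barrier, counted from the separated molecules, by 2.6 kcal/mol, both in electronic energy in the gas phase.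

What number does each level put on this step, then? In the calculation, the barrier in electronic energy above the separated molecules in the gas phase, always with the saddle point and the minima on both sides as optimised at B3LYP-D3(BJ)/def2-SVP, comes to 13.7 kcal/mol at B3LYP-D3(BJ)/def2-SVP, 16.2 kcal/mol at M06-2X/def2-TZVP and 16.3 kcal/mol at ωB97M-V/def2-TZVP.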